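`C1[C@H]2C[CH2:6][O:1][C@@H]12`

On the reactant side, C6 is a ring methylene carbon bearing H6a and H6b, and its neighbour O1 is the ring oxygen: `C1[C@H]2C[CH2:6][O:1][C@@H]12>>C1[C@H]2C[C-:6]=[O+:1][C@@H]12.[H][H]`. Sorted by what happens to the bonds, this step stands with steps that start from one molecule, from two public data sets, recomputed at one level, in which likewise a hydrogen-hydrogen bond forms, two carbon-hydrogen bonds break and a carbon-oxygen single bond becomes a double bond. In the steps of one class the same bonds change and the same ones share an atom; the members have at most 8 non-hydrogen atoms. The reactant is a saturated bicyclic ether. Its six ring atoms, five carbons and one oxygen, make up a five-membered ring that contains O1 and a three-membered carbon ring fused to it at a shared carbon-carbon bond. O1 is bonded to C6 and to a ring-fusion carbon that bears one hydrogen. C6 has as its other neighbour an unlabelled methylene group, itself bonded to the other ring-fusion carbon. The third carbon of the three-membered ring is a methylene group. C6-H6a breaks, C6-H6b breaks and H6a-H6b forms, which gives one molecule of dihydrogen as a separate product. At the saddle point, C6, H6a and H6b form a three-membered ring, and O1 lies outside it. C6-O1 rises to a double bond, and in the product C6 bears no hydrogen and a formal negative charge, while O1 bears a formal positive charge. One level throughout, B3LYP-D3(BJ)/def2-SVP, gas phase, geometries and harmonic frequencies included; in this class one molecule passes through the saddle point; each barrier is taken from the minimum at the reactant end of the path. No vibration is ever at rest; what all of them keep at absolute zero is the zero-point energy, and its change enters the barrier. A correction of -6.6 kcal/mol leads from this step's barrier of 85.2 kcal/mol in electronic energy to 78.6 kcal/mol with zero-point energy. The class is counted over 64 steps: their median correction is -6.6 kcal/mol, and four in five of them fall between -7.0 kcal/mol and -6.3 kcal/mol; the step told here lies inside that range. The rule to carry over: electronic barrier less 6.6 kcal/mol gives the barrier with zero-point energy, within 0.4 kcal/mol for at least four in five counted steps. Checked on this step itself: 78.6 kcal/mol from the rule, 78.6 kcal/mol from the calculation, a distance of 0.0 kcal/mol, inside the margin.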